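I look at the step as drawn: `Fc1ccc(C[C@H]2CC[C@@](Cc3cc(-c4cn[nH]c4)on3)([OH:2])CC2)cc1F.Cn1cc[n+:7]([C:5](C)=O)c1.CC(=O)[O-:9]>>C[C:5](=O)[O:2][C@]1(Cc2cc(-c3cn[nH]c3)on2)CC[C@H](Cc2ccc(F)c(F)c2)CC1.CC(=O)[OH:9].Cn1cc[n:7]c1`. At first sight the forecaster thought the acetyl methylimidazolium a very strong electrophile. The forecaster had the drawings, the changing bonds, the method and what was asked, and no number. What happens here is an acyl transfer from an acyl imidazolium ion to an alcohol, with a carboxylate taking the proton.

I read the structures before I go on. The substrate carries a tertiary alcohol on a six-membered carbon ring. It brings O2 and H2. The acetyl methylimidazolium brings C5, its carbonyl carbon, joined to N7 of the ring. The acetate brings O9. The ring carries a positive formal charge, and the acetate carries a negative one. All three products are neutral. O2-C5 forms. H2-O9 forms. C5-N7 breaks. O2-H2 breaks. That is my reading, and I commit to it.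

Now the forecaster's reasoning, one guess at a time. I take the barrier. The forecaster pictured the reactants as a tightly bound ion pair. It reasoned that part of the electrostatic stabilisation would be given up as the acetate came into position. The forecaster argued that the strong electrophile and the downhill neutralisation of charges would work against this cost. It judged the height of the barrier from those opposing terms.

Next, the proton. The forecaster reasoned that the tertiary alcohol would be a poor attacker until substantially deprotonated. It thought the acetate a very strong base. The proton should therefore sit mostly on O9 at the saddle point.

Then the leaving ring. The forecaster reasoned that the imidazolium nitrogen would be an excellent leaving group. It expected C5 to pyramidalise and electron density to push into the departing ring. Cleavage of C5-N7 should be well advanced at the saddle point.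

I turn to the calculation. Geometries and energies stem from OrbMol v2 (a neural network potential). The potential was built to copy ωB97M-V/def2-TZVPD. Each electronic energy includes a correction from a small network taught on related steps at the potential's target DFT level. Values are gas-phase electronic energy, counted from the starting minimum; in that minimum the molecules form one complex.

What is the barrier? The calculation gives a barrier of 14.3 kcal/mol. The blind guess of 14.0 kcal/mol for the barrier ended up 0.3 kcal/mol too low. The step as a whole carries a reaction energy of -2.8 kcal/mol from start to end of the path, the products staying together as one complex. The start is one located arrangement of the partners, in one conformer, which need not be the lowest.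

Now the geometry. I look at the hydroxyl group. The reactant side has an O2-H2 separation of 0.99 Å at the path's start, and the saddle point has an O2-H2 separation of 1.43 Å at the saddle. The Wiberg bond orders are those of GFN2-xTB. At the saddle point I read a bond order of 0.20 for O2-H2 at the saddle.

I go to the carbon-oxygen contact. The saddle point shows an O2-C5 separation of 2.03 Å in the transition structure and a bond order of 0.31 for O2-C5. The product side has O2-C5 of length 1.38 Å at the product end of the path.

I go to the acetate oxygen. The product side has H2-O9 at 0.98 Å at the product end. At the saddle point I read a bond order of 0.63 for H2-O9 at the transition state. The computed structure shows an H2-O9 separation of 1.06 Å at the saddle point. The guess of 1.10 Å for H2-O9 was 0.04 Å too long.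

Last, the ring that leaves. The reactant side has C5-N7 at 1.44 Å at the path's start. The saddle point shows a bond order of 0.85 for C5-N7. The computed geometry has C5-N7 measuring 1.50 Å in the transition structure. The guess of 1.70 Å for C5-N7 came out 0.20 Å too long. The electronic energies include no zero-point energy, and a hydrogen moves in this step. The path ends with the imidazole off the carbon, and a shallow adduct in between cannot be ruled out at the reference level.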